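Two bonds have to be made in `C[Si](C)(C)[c:4]1o[cH:1][cH:9][cH:6]1.FC[CH:8]=[O:7]>>C[Si](C)(C)[C@:4]12O[C@H:1]([CH:9]=[CH:6]1)[C@@H:8](CF)[O:7]2`: C1-C8 and C4-O7. Nothing is broken outright. The drawing asks for more than those two, though. C8-O7 drops to a single bond, C1-C9 and C6-C4 drop to single bonds, and C9-C6 rises to a double bond. The step drawn here, read from left to right, is a hetero-Diels-Alder reaction of a diene with a heterodienophile.

Reading the labels settles what stands where. C4 carries the trimethylsilyl group and the ring oxygen; C1 is the other carbon bonded to that oxygen, and it carries a hydrogen. C8 is the aldehyde carbon, with the fluoromethyl group on it. In the product the ring oxygen bridges C4 and C1, and O7 and C8 form a second bridge between them.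

What can be said of the path, and at which level? The saddle point between the two sides is exo, and at it the reacting atoms form a ring of six atoms. That saddle point and the minima on both sides were optimised at B3LYP-D3(BJ)/def2-SVP; every other level in this account is a single point on those geometries.

A sceptic has to ask three things here. How much does each other level shift the barrier? How high is the barrier at each level? And what does each level say of the reaction energy? One convention has to be fixed: the level is B3LYP-D3(BJ)/def2-SVP in the gas phase, the energies are given in electronic energy and a barrier is counted from the separated molecules, unless something else is named.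

The shifts come ahead of the barriers themselves. What does the dispersion term do at the geometry's own level? At B3LYP-D3(BJ)/def2-SVP, in electronic energy, the D3(BJ) dispersion term lowers the barrier, counted from the separated molecules, by 7.8 kcal/mol. Does a change of functional and basis set shift the number? Going from B3LYP-D3(BJ)/def2-SVP to M06-2X/6-31G(d)//B3LYP-D3(BJ)/def2-SVP, in electronic energy in the gas phase, moves the barrier, counted from the separated molecules, by 0.0 kcal/mol: the two values count as about the same. The question stands again for the next pair: going from B3LYP-D3(BJ)/def2-SVP to PBE0-D3(BJ)/def2-TZVP//B3LYP-D3(BJ)/def2-SVP, in electronic energy in the gas phase, moves the barrier, counted from the separated molecules, by 0.6 kcal/mol: the two values count as about the same. Two levels remain, one functional at two basis sets, taken in turn. Going from B3LYP-D3(BJ)/def2-SVP to ωB97X-D/def2-SVP//B3LYP-D3(BJ)/def2-SVP, in electronic energy in the gas phase, raises the barrier, counted from the separated molecules, by 2.0 kcal/mol. And the second basis set? Going from B3LYP-D3(BJ)/def2-SVP to ωB97X-D/def2-TZVP//B3LYP-D3(BJ)/def2-SVP, in electronic energy in the gas phase, raises the barrier, counted from the separated molecules, by 6.5 kcal/mol.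

A shift is only a difference, and a reader still has to know the values at both of its ends. How high is the barrier at each level, in the same order? With the saddle point and the minima on both sides kept as optimised at B3LYP-D3(BJ)/def2-SVP, the barrier in electronic energy above the separated molecules in the gas phase comes to 16.1 kcal/mol at B3LYP-D3(BJ)/def2-SVP, 23.9 kcal/mol at B3LYP/def2-SVP, 16.1 kcal/mol at M06-2X/6-31G(d), 16.7 kcal/mol at PBE0-D3(BJ)/def2-TZVP, 18.1 kcal/mol at ωB97X-D/def2-SVP and 22.6 kcal/mol at ωB97X-D/def2-TZVP.

What remains is the energy between the two sides, level by level. The calculation gives a reaction energy of 5.0 kcal/mol at B3LYP-D3(BJ)/def2-SVP in the gas phase, in electronic energy, between the separate, relaxed molecules of the two sides. Beside it stands a reaction energy of 12.2 kcal/mol at B3LYP/def2-SVP//B3LYP-D3(BJ)/def2-SVP in the gas phase, in electronic energy, between the separate, relaxed molecules of the two sides. Next comes a reaction energy of -1.8 kcal/mol at M06-2X/6-31G(d)//B3LYP-D3(BJ)/def2-SVP in the gas phase, in electronic energy, between the separate, relaxed molecules of the two sides. Then there is a reaction energy of 1.9 kcal/mol at PBE0-D3(BJ)/def2-TZVP//B3LYP-D3(BJ)/def2-SVP in the gas phase, in electronic energy, between the separate, relaxed molecules of the two sides. The last pair is a reaction energy of 1.4 kcal/mol at ωB97X-D/def2-SVP//B3LYP-D3(BJ)/def2-SVP in the gas phase, in electronic energy, between the separate, relaxed molecules of the two sides and a reaction energy of 6.4 kcal/mol at ωB97X-D/def2-TZVP//B3LYP-D3(BJ)/def2-SVP in the gas phase, in electronic energy, between the separate, relaxed molecules of the two sides.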